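The reaction as drawn is `C[N:9]=[N+:6]=[N-:8].C[C:5]#[C:1]c1ccco1>>C[n:9]1[n:6][n:8][c:1](-c2ccco2)[c:5]1C`. On the azide, a methyl group sits on N9, and the chain runs on through N6 to N8, which carries no group. On the alkyne, C5 bears a methyl group and C1 bears a furan ring, attached through the ring carbon next to the ring oxygen. Two bonds form. N9-C5 joins the two atoms that carry methyl groups, and N8-C1 joins the unsubstituted nitrogen end to the carbon that carries the furan ring. The ring of the product has five atoms.

The step drawn here, read from left to right, is a 1,3-dipolar cycloaddition of an azide to an alkyne.

How high is the saddle point of this step, and how does its number change with the kind of energy, the level and the medium? The height comes first, and it needs a convention: unless the sentence names something else, read every energy as electronic energy at ωB97M-V/def2-TZVP on geometries from B3LYP-D3(BJ)/def2-SVP in the gas phase and every barrier as measured from the separated molecules. The calculation places the saddle point at a barrier that comes to 21.5 kcal/mol above the separated molecules, in electronic energy at ωB97M-V/def2-TZVP//B3LYP-D3(BJ)/def2-SVP in the gas phase.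

What happens to that number as the kind of energy changes? Zero-point energy comes in first, with a barrier that comes to 22.3 kcal/mol above the separated molecules, in electronic energy with zero-point energy at ωB97M-V/def2-TZVP//B3LYP-D3(BJ)/def2-SVP in the gas phase. At the level of the geometries, going from electronic energy to electronic energy with zero-point energy at B3LYP-D3(BJ)/def2-SVP in the gas phase moves the barrier, counted from the separated molecules, by 0.8 kcal/mol: the two values count as about the same.

The enthalpy of activation is the difference in enthalpy between the saddle point and the separated molecules. For this step the value is a barrier that comes to 21.8 kcal/mol above the separated molecules, in enthalpy at ωB97M-V/def2-TZVP//B3LYP-D3(BJ)/def2-SVP in the gas phase.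

Free energy is next, with a barrier that comes to 34.2 kcal/mol above the separated molecules, in free energy (harmonic, 1 atm) at ωB97M-V/def2-TZVP//B3LYP-D3(BJ)/def2-SVP in the gas phase. At the level of the geometries, going from electronic energy to free energy (harmonic, 1 atm) at B3LYP-D3(BJ)/def2-SVP in the gas phase raises the barrier, counted from the separated molecules, by 12.7 kcal/mol. The treatment of the low modes leads to a barrier that comes to 34.9 kcal/mol above the separated molecules, in free energy (low modes after Grimme, 1 atm) at ωB97M-V/def2-TZVP//B3LYP-D3(BJ)/def2-SVP in the gas phase. A change of standard state then leads to a barrier that comes to 32.3 kcal/mol above the separated molecules, in free energy (harmonic, 1 M) at ωB97M-V/def2-TZVP//B3LYP-D3(BJ)/def2-SVP in the gas phase. With both changes in place, the step has a barrier that comes to 33.0 kcal/mol above the separated molecules, in free energy (low modes after Grimme, 1 M) at ωB97M-V/def2-TZVP//B3LYP-D3(BJ)/def2-SVP in the gas phase.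

What does the level of theory do to the same saddle point? On the geometries optimised at B3LYP-D3(BJ)/def2-SVP, the saddle point's and those of the minima on both sides, the barrier in electronic energy above the separated molecules in the gas phase comes to 16.4 kcal/mol at B3LYP-D3(BJ)/def2-SVP, 21.7 kcal/mol at B3LYP/6-31G(d), 24.2 kcal/mol at M06-2X/def2-TZVP, 16.2 kcal/mol at PBE0-D3(BJ)/def2-SVP and 21.5 kcal/mol at ωB97M-V/def2-TZVP. Set against the level of the geometries, going from B3LYP-D3(BJ)/def2-SVP to B3LYP/6-31G(d)//B3LYP-D3(BJ)/def2-SVP, in electronic energy in the gas phase, raises the barrier, counted from the separated molecules, by 5.3 kcal/mol. In the next pair, going from B3LYP-D3(BJ)/def2-SVP to M06-2X/def2-TZVP//B3LYP-D3(BJ)/def2-SVP, in electronic energy in the gas phase, raises the barrier, counted from the separated molecules, by 7.8 kcal/mol. In the last pair, going from B3LYP-D3(BJ)/def2-SVP to PBE0-D3(BJ)/def2-SVP//B3LYP-D3(BJ)/def2-SVP, in electronic energy in the gas phase, moves the barrier, counted from the separated molecules, by 0.2 kcal/mol: the two values count as about the same.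

What does a surrounding continuum do? For the first of two solvents, the barrier, counted from the separated molecules, moves by 0.8 kcal/mol on the way from the gas phase into a conductor-like polarizable continuum model of acetonitrile, at B3LYP-D3(BJ)/def2-SVP, in electronic energy: the two values count as about the same. The second model of that solvent is next: the barrier, counted from the separated molecules, moves by 0.1 kcal/mol on the way from the gas phase into the SMD (solvation model based on density) continuum model of acetonitrile, at B3LYP-D3(BJ)/def2-SVP, in electronic energy: the two values count as about the same. Then comes the second solvent: the barrier, counted from the separated molecules, moves by 0.5 kcal/mol on the way from the gas phase into a conductor-like polarizable continuum model of toluene, at B3LYP-D3(BJ)/def2-SVP, in electronic energy: the two values count as about the same. Its other model ends the comparison: the barrier, counted from the separated molecules, moves by 0.0 kcal/mol on the way from the gas phase into the SMD (solvation model based on density) continuum model of toluene, at B3LYP-D3(BJ)/def2-SVP, in electronic energy: the two values count as about the same.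

Where does the step lead, with `Cc1c(-c2ccco2)nnn1C` at its end? The step has a reaction energy that comes to -65.3 kcal/mol between the minima at the two ends of the path, in electronic energy at B3LYP-D3(BJ)/def2-SVP in the gas phase. It also has a reaction energy that comes to -68.8 kcal/mol between the minima at the two ends of the path, in electronic energy at ωB97M-V/def2-TZVP//B3LYP-D3(BJ)/def2-SVP in the gas phase.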